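Notes to self on this step: `Cc1ccc[nH:2][c:8]1=[O:5].[OH2:4]>>Cc1ccc[n:2][c:8]1[OH:5].[OH2:4]`. Bonds to make: H2-O4 and O5-H4. Bonds to break: H2-N2 and O4-H4. C8-O5 drops to a single bond. The step drawn here, read from left to right, is a tautomerisation by a 1,3-proton shift over one relay molecule. Partner A is `Cc1ccc[nH:2][c:8]1=[O:5]`, which bears H2, N2, O5 and C8, and partner B is `[OH2:4]`, which bears O4 and H4.

Reading the drawing: the ring of partner A has six atoms, C8 is bonded to N2 and to the ring carbon that carries the methyl group, and O5 sits on C8. N2 and O5 are both attached to C8, so the two sites are one atom apart. Partner B has to bridge them: O4 hands H4 over to O5 and picks up H2 from N2. Its other hydrogen stays on O4 and takes no part in the drawn changes.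

Do the two hydrogens move in one stage or in two? The path has a single stage, and the saddle point has a single imaginary frequency of 1060i cm-1. What do the four bonds measure at the saddle point? The optimised structure there has 1.33 Å for H2-O4 and 1.09 Å for O5-H4 and 1.20 Å for H2-N2 and 1.41 Å for O4-H4 at the transition state. The reactant side has H2-N2 measuring 1.02 Å at the reactant end of the path and O4-H4 measuring 0.99 Å. The product side has H2-O4 measuring 0.99 Å at the product end of the path and O5-H4 measuring 0.99 Å.

How far has each bond come? Charges are IAO charges and bond orders are Wiberg bond orders in the IAO basis, at B3LYP-D3(BJ)/ma-def2-SVP (with p functions on hydrogen). On the H4 side, O5-H4 stands at 72% of its change in bond order at the transition state, and O4-H4 stands at 69% of its change in bond order. Along the path O5-H4 and O4-H4 change together. On the H2 side, H2-O4 stands at 43% of its change in bond order at the transition state, and H2-N2 stands at 41% of its change in bond order. Across the two hydrogens, O5-H4 is further along than H2-O4 at the transition state, and at the transition state, H2-N2 is less advanced than O4-H4. In bond orders themselves, the bond order of H2-O4 at the transition state, 0.34, is smaller than that of O5-H4, 0.57, and the bond order of H2-N2 at the transition state, 0.54, is larger than that of O4-H4, 0.31. The four forming and breaking bonds have made 56% of their change in bond order on average at the transition state, and this is a central transition state.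

Which way does charge go between the partners? Partner A has given up 0.16 e of charge at the transition state, and partner B has taken up 0.16 e of charge at the transition state. Side by side for the oxygen of partner A: -0.59 e on O5 at the reactant end of the path against -0.52 e on O5 at the transition state. For the oxygen of partner B: -0.77 e on O4 at the reactant end of the path against -0.84 e on O4 at the transition state.

Now the energies. What follows is enthalpy at ωB97M-V/def2-TZVP on geometries from B3LYP-D3(BJ)/ma-def2-SVP (with p functions on hydrogen) in a conductor-like polarizable continuum model of water, with each barrier counted from the separated molecules, wherever nothing else is named; the geometries were optimised in that medium too. How high is the climb? The calculation gives an 8.1 kcal/mol barrier in enthalpy above the separated molecules at ωB97M-V/def2-TZVP//B3LYP-D3(BJ)/ma-def2-SVP (with p functions on hydrogen) in a conductor-like polarizable continuum model of water. What does it cost to bend each partner into shape? In the calculation, the electronic distortion energy of partner B at B3LYP-D3(BJ)/ma-def2-SVP (with p functions on hydrogen) in a conductor-like polarizable continuum model of water, 50.5 kcal/mol, is larger than that of partner A, 17.4 kcal/mol. Here the 17.4 kcal/mol of electronic energy to distort partner A, the 50.5 kcal/mol of electronic energy to distort partner B and the electronic interaction energy of -58.5 kcal/mol between them add up to the barrier of 9.4 kcal/mol in electronic energy above the separated molecules at B3LYP-D3(BJ)/ma-def2-SVP (with p functions on hydrogen) in a conductor-like polarizable continuum model of water. Where does the step end? The calculation closes it with a reaction energy that comes to 4.5 kcal/mol in enthalpy between the separate, relaxed molecules of the two sides at ωB97M-V/def2-TZVP//B3LYP-D3(BJ)/ma-def2-SVP (with p functions on hydrogen) in a conductor-like polarizable continuum model of water.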